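`FC(F)(F)c1cn[c:2]([N:4]=[N+:1]=[N-:9])[n:3]c1`

Start with what sits where. The six-membered ring holds two nitrogens, N3 and one unlabelled nitrogen, and these two flank C2. C2 carries the azide chain, and the chain runs N4, N1, N9: N4 is bonded to C2, N1 is the central atom with a formal plus charge, and N9 is the terminal atom with a formal minus charge. The trifluoromethyl group stands on the ring carbon opposite C2, and it is bonded to none of the labelled atoms. N3 is a direct ring neighbour of C2, so N3 and N9 are the two ends of a possible five-membered ring.

The reaction as drawn: `FC(F)(F)c1cn[c:2]([N:4]=[N+:1]=[N-:9])[n:3]c1>>FC(F)(F)c1cn[c:2]2[n:4][n:1][n:9][n:3]2c1`.

The step drawn here, read from left to right, is an azide-tetrazole ring closure.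

Reading the two sides against each other, N3-N9 forms, and that is the one new bond. The new ring has five atoms, C2, N4, N1, N9 and N3, which makes one carbon and four nitrogens, and it shares C2 and N3 with the old six-membered ring. No bond is drawn as breaking. The formal charges of the reactant are gone from the product as drawn. C2-N4 and N1-N9 are present on both sides, and both belong to the new ring.

What is open? Where on the path does the transition state lie? How many stages does the path have? How high is the barrier, and where does the product end stand relative to the reactant end?

For everything below, energies are given in electronic energy at B3LYP-D3(BJ)/def2-SVP in the gas phase, unless something else is named, and a barrier is counted from the minimum at the reactant end of the path. Also, by bond order is meant the Wiberg bond order in the IAO basis, by charge the IAO charge.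

Now the path. The thing to look at in the molecule is the gap between N3 and N9. At 4% of the stretch of the path in which the bonds change the electronic energy at B3LYP-D3(BJ)/def2-SVP in the gas phase is 18.0 kcal/mol above the minimum at the reactant end of the path, with N3-N9 at 2.37 Å (bond order 0.10).

Next comes the saddle point, and the question of its place. The transition state comes at 49% of the stretch of the path in which the bonds change, and judged by how far the bond changes have come, the transition state is early. For its height, the calculation finds a barrier in electronic energy above the minimum at the reactant end of the path at B3LYP-D3(BJ)/def2-SVP in the gas phase that comes to 25.4 kcal/mol. Beside it stands a barrier in electronic energy above the minimum at the reactant end of the path at ωB97M-V/def2-TZVP//B3LYP-D3(BJ)/def2-SVP in the gas phase that comes to 24.4 kcal/mol. As for the stages, the path runs in one stage.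

Back to the new ring bond: N3-N9 is half changed at 59% of the stretch of the path in which the bonds change. Further along the path, the same gap between the two ring-closing nitrogens is still the thing to look at.

At 76% of the stretch of the path in which the bonds change the electronic energy at B3LYP-D3(BJ)/def2-SVP in the gas phase is 21.0 kcal/mol above the minimum at the reactant end of the path, with N3-N9 at 1.65 Å (bond order 0.83). The point at 76% of that stretch is not the path's end: its energy stands 13.4 kcal/mol above the minimum at the product end of the path. The step has a reaction energy in electronic energy between the minima at the two ends of the path at B3LYP-D3(BJ)/def2-SVP in the gas phase that comes to 7.6 kcal/mol.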